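Student: How high is the barrier when formamide adds to this four-membered ring, and what does the transition state look like?

Let me begin with what a forecaster could see and what was hidden. Visible were the two reactants, `N[CH:4]=O` and `O=C1O[NH:7][C:5]1=O`, the single product `N[C:4](=O)[NH:7]OC(=O)[CH:5]=O`, and the list of bonds that change. Hidden was every number of the calculation. From the drawings anyone can read the bookkeeping. C4 carries H4 in formamide, and N7 is bonded to C5 inside a ring of four atoms. In the product N7 is bonded to C4, the former H4 sits on C5, and the ring is open. So C5-H4 forms and N7-C4 forms, while C4-H4 breaks and N7-C5 breaks. At the transition state the reacting atoms H4, C4, N7 and C5 form a ring of four atoms.

Now the reasoning toward the barrier. The forecaster reasoned that a four-centre exchange of this kind has poor orbital support and should cost a great deal of energy. It reasoned that opening the small ring would help, and that the ring amide bond should be weakened by the ring geometry and by the oxygen on nitrogen. The forecaster pictured something like an acyl transfer, in which nitrogen would attack C4 and the hydrogen would move to C5 like a hydride. The forecaster concluded that the barrier should sit near the bottom of the range it thought usual for such exchanges.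

For the geometry, the forecaster thought that a hydrogen between two carbons should keep a characteristic distance from each. It argued that a release of energy would place the hydrogen closer to its old carbon, so that C5-H4 should still be fairly long. The forecaster assumed that the ring bond would have to stretch strongly before nitrogen could bind, so that N7-C4 should be well above a finished amide bond length. The forecaster judged that the whole should look neither like the reactants nor like the product, and its guess was central.

The RGD1 data set reports no path followed from this saddle point at a DFT level; it assigned the saddle point to this reaction with a trained classifier. The saddle point and the energies are the set's: electronic energies at B3LYP-D3/TZVP in the gas phase, each side as the set optimised it, each molecule on its own. Ours, at B3LYP-D3(BJ)/def2-SVP on the set's geometries, are the bond orders (Wiberg, IAO basis) and the IAO charges.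

Take the hydrogen to begin with. The optimised saddle point has a C5-H4 distance of 1.29 Å at the transition state, beside a C4-H4 distance of 1.55 Å. The forecast of 1.45 Å for C5-H4 came out 0.16 Å too long. Next the nitrogen: the structure shows an N7-C4 distance of 1.98 Å and an N7-C5 distance of 1.64 Å. On that new carbon-nitrogen contact: the forecast of 2.00 Å for N7-C4 came out 0.02 Å too long, which counts as a hit.

The bond orders tell how much of each change is present in this one picture. For the two bonds to hydrogen: C5-H4 has made 60% of its change in bond order, and C4-H4 has made 68% of its change in bond order. For the two bonds to nitrogen: N7-C4 has made 32% of its change in bond order, and N7-C5 has made 39% of its change in bond order. C5-H4 is further along than N7-C4 at the transition state, and at the transition state, N7-C5 is less advanced than C4-H4. On average the four forming and breaking bonds stand at 50% of their change in bond order at the transition state. As to the position of the saddle point: the blind forecast that the transition state would be central holds: this is a central transition state.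

That leaves your question about the energies. The calculation finds a reaction energy of -21.5 kcal/mol. The way back meets a reverse barrier of 74.9 kcal/mol above the product. In the forward direction the computed result is a 53.3 kcal/mol barrier above the separate reactants. The blind forecast of 68.0 kcal/mol for the barrier came out 14.7 kcal/mol too high.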